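Let us start with what the forecaster has on the board and what it lacks. It has the two drawings, `O[N:7]1C[CH:6]1[NH2:8]` on the left and `O[NH:7]C[C-:6]=[NH2+:8]` on the right, the list of bonds that change, and the level and medium of the question. It has no energy, no distance and no bond order.

What do the drawings tell us by themselves? The reactant is a three-membered ring of one nitrogen and two carbons. The ring nitrogen N7 carries a hydroxyl group. The ring carbon C6 carries the hydrogen H6 and the amino nitrogen N8. In the product the ring is gone. C6-N7 breaks, C6-H6 breaks, and N7-H6 forms, so H6 moves from the carbon to the nitrogen that was its ring neighbour. C6 is left with the methylene carbon and N8 as its only partners, and it is drawn with a formal negative charge next to a formally positive N8. Of the named atoms, C6, N7 and H6 form the ring through which the hydrogen has to pass, and N8 stands outside that ring.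

Now the forecast. The forecaster reasoned that C6 gives up H6 and N7 in one motion and ends as a carbene-like carbon. It expected the lone pair of N8 to support that carbon, and it expected the opening of the small ring to ease the stretching of C6-N7. Against this, the forecaster argued that moving a hydrogen onto a nitrogen that is itself leaving the same carbon should suffer from poor orbital overlap. It also expected the product to lie well above the reactant. From these points the forecaster concluded that the barrier should be a costly one among unimolecular rearrangements. The forecaster thought that the carbene would have to be largely formed before the energy turns down, so the transition state should be late. For such a late geometry it expected C6-N7 to be stretched well beyond a normal single bond, and it expected N7-H6 to be short already.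

We turn to the calculation, geometry before energy. The ring bond starts with a C6-N7 distance of 1.49 Å at the reactant end of the path, and the saddle point shows a C6-N7 distance of 1.96 Å at the transition state. On this ring bond, the forecast of 1.95 Å for C6-N7 was 0.01 Å too short, which counts as a hit. The hydrogen comes next. It sets out from a C6-H6 distance of 1.10 Å at the reactant end of the path, and the optimised saddle point has a C6-H6 distance of 1.32 Å at the transition state and an N7-H6 distance of 1.32 Å. The forecast of 1.30 Å for N7-H6 was 0.02 Å too short, which counts as a hit. At the far end of its journey the hydrogen sits at an N7-H6 distance of 1.03 Å at the product end of the path.

How far have the bonds come in electronic terms? A word on definitions before we write anything down: by bond order is meant the Wiberg bond order in the IAO basis, by charge the IAO charge, at B3LYP-D3(BJ)/def2-SVP. For the hydrogen's new partner, N7-H6 has made 43% of its change in bond order at the transition state. For its old partner, C6-H6 has made 45% of its change in bond order, and for the ring bond, C6-N7 has made 42% of its change in bond order. We note that on average the three forming and breaking bonds stand at 43% of their change in bond order, and the computed path carries a synchronicity of 0.98 at the transition state. The bond outside the small ring also takes part, with a C6-N8 bond order of 1.29 at the transition state. As for the carbon itself, we go from C6 with a charge of 0.04 e at the reactant end of the path to C6 with a charge of -0.16 e at the transition state. Where does that put the saddle point along the path? Here the blind forecast that the transition state would be late does not hold: the transition state is central.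

Only the energies remain, and we fix the convention for them: the level is ωB97M-V/def2-TZVP//B3LYP-D3(BJ)/def2-SVP in the gas phase and the energies are given in electronic energy, unless something else is named; a barrier is counted from the minimum at the reactant end of the path. The two ends of the path are separated by a reaction energy in electronic energy between the minima at the two ends of the path at ωB97M-V/def2-TZVP//B3LYP-D3(BJ)/def2-SVP in the gas phase that comes to 19.9 kcal/mol. For the climb to the saddle point the calculation gives a barrier of 52.0 kcal/mol in electronic energy above the minimum at the reactant end of the path at ωB97M-V/def2-TZVP//B3LYP-D3(BJ)/def2-SVP in the gas phase. Set against that number, the blind forecast of 58.0 kcal/mol for the barrier in electronic energy above the minimum at the reactant end of the path at ωB97M-V/def2-TZVP//B3LYP-D3(BJ)/def2-SVP in the gas phase was 6.0 kcal/mol too high.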